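`C[C:3](C)=[CH2:2].Clc1ccc([C:9](=[O:6])[O:4][OH:5])cc1>>C[C:3]1(C)[CH2:2][O:5]1.Clc1ccc([C:9]([OH:6])=[O:4])cc1`

`C[C:3](F)=[CH2:2].Clc1ccc([C:9](=[O:6])[O:4][OH:5])cc1>>C[C@:3]1(F)[CH2:2][O:5]1.Clc1ccc([C:9]([OH:6])=[O:4])cc1`

Taken from left to right as drawn, the one reaction is an epoxidation of an alkene by a peracid (the Prilezhaev reaction) and so is the other.

The single change between the two structures is on C3: one methyl group of the methyl member is a fluorine atom in the fluoro member. On the left-hand side of each reaction stand an alkene and the same peracid. The alkene has its double bond between C2, a methylene carbon, and C3, which also bears a methyl group in both members. The peracid has a benzene ring with a chlorine atom para to C9; C9 carries O6 as its carbonyl oxygen and is joined through O4 to O5, which bears H5. On the right-hand side of each reaction stand an epoxide and para-chlorobenzoic acid. The epoxide has a three-membered ring of two carbons and one oxygen. C2-O5 and C3-O5 are the new bonds of that ring, and C2-C3 drops to a single bond. H5-O6 is the new bond of the acid. O5-H5 and O5-O4 are lost. C9-O6 drops to a single bond, and O4-C9 rises to a double bond. On both sides the changed group sits directly on C3, an atom whose bonds change: on a carbon of the double bond at the left, on a ring carbon of the epoxide at the right.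

Two reaction energies within 1.0 kcal/mol of each other are too close to call; otherwise the more negative one is named as the lower; right-hand side less left-hand side, taken between the separate, relaxed molecules of the two sides: that is either member's reaction energy; neither the kind of energy nor the level changes: each number is an electronic reaction energy at B3LYP-D3(BJ)/def2-SVP; the four numbers rest on the structures optimised in the gas phase.

Taken in the gas phase, the reaction energy is -50.0 kcal/mol in the methyl member's case and -52.4 kcal/mol in the fluoro member's; the difference comes to 2.4 kcal/mol, and the lower value belongs to the fluoro member.

For the reaction energy in a conductor-like polarizable continuum model of acetonitrile the calculation returns -53.2 kcal/mol for the methyl member and -55.4 kcal/mol for the fluoro member: a difference of 2.2 kcal/mol, and the fluoro member lies lower.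

The difference, the fluoro member's reaction energy less the methyl member's, is what a formal exchange would cost or give: the fluoro member's reaction forwards together with the methyl member's backwards.

The step from the gas phase to the conductor-like model of acetonitrile changes the reaction energy of the methyl member by -3.2 kcal/mol and that of the fluoro member by -3.0 kcal/mol; the difference was -2.4 kcal/mol and becomes -2.2 kcal/mol: a change of 0.2 kcal/mol.

Within the class (570 counted pairs from 412 reactions), one reaction energy shifts by 2.7 kcal/mol and a pair's difference by 0.3 kcal/mol (median sizes); in eight pairs out of ten the difference changes by 0.8 kcal/mol at most; a lower member is named in the gas phase in 314 pairs; in the conductor-like model of acetonitrile that member stays lower in 288, gives way in none, and the call is too close in 26; this pair is part of that count.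

On a further pair from this class, carry the difference in the gas phase over unchanged; eight times out of ten the difference in the conductor-like model of acetonitrile lies within 0.8 kcal/mol of that; in 288 of the 314 ranked pairs the lower member stays the same; single reaction energies are shifted at least twice as much, 2.7 kcal/mol against 0.3 kcal/mol in the median; the 0.8 kcal/mol reflects how the differences scatter, not how accurate the continuum model is.

Carried over unchanged, this pair's difference would be off by 0.2 kcal/mol, within the 0.8 kcal/mol allowed; and the fluoro member keeps the lower reaction energy from the gas phase to the conductor-like model of acetonitrile.

How often such an estimate holds was counted on some computed cases of the class; for further cases it may hold less often.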